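`CC[C:3]#[N+:8][CH2-:1].CS[C:9]#[CH:6]`

Two bonds have to be made in this step, C3-C9 and C1-C6, and no bond has to be broken outright. Here is the reaction as drawn, so that you can find both of them yourself: `CC[C:3]#[N+:8][CH2-:1].CS[C:9]#[CH:6]>>CC[C:3]1=[N:8][CH2:1][CH:6]=[C:9]1SC`

As drawn, from left to right, this step is a 1,3-dipolar cycloaddition of a nitrile ylide to an alkyne.

Start with the nitrile ylide, `[CH2-:1][N+:8]#[C:3]CC`. You see C3 carrying the ethyl group and a triple bond to N8. N8 bears the formal plus charge, and it holds the methylene end C1, which bears the formal minus charge. Then look at the alkyne, `[CH:6]#[C:9]SC`. Its two carbons are C9, which carries the methylthio group, and C6, which carries one hydrogen. C9-C6 is a triple bond here, and in `CCC1=NCC=C1SC` it is a double bond; the ylide's C3-N8 likewise goes from a triple to a double bond.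

Now count the atoms with me: C3, N8 and C1 come from the ylide, C9 and C6 from the alkyne. Join the ends of the one to the ends of the other and a ring closes. The product holds a five-membered ring. Notice what it keeps: the ethyl group stays on C3, the methylthio group stays on C9, C1 is a methylene between N8 and C6, and C6 still bears its one hydrogen. The formal charges of the ylide are gone from the drawing.

So you have two distances to watch on the way, and you need the terms for them. Unless something else is named, an energy here is an electronic energy at B3LYP-D3(BJ)/def2-SVP in the gas phase and a barrier is counted from the complex of the two partners. The charges are IAO charges and the bond orders are of Wiberg's kind, in the IAO basis. Along the path the bonds change in one stage.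

Put your eye on C3-C9 and C1-C6: the point at 1% of the stretch of the path in which the bonds change has an electronic energy at B3LYP-D3(BJ)/def2-SVP in the gas phase of 2.8 kcal/mol above the complex of the two partners, with 2.72 Å for C3-C9 (bond order 0.06), 2.85 Å for C1-C6 (0.06).

Where does the transition state lie? The transition state is reached at 26% of the stretch of the path in which the bonds change.

How high is the barrier? The calculation gives a barrier of 5.4 kcal/mol in electronic energy above the complex of the two partners at B3LYP-D3(BJ)/def2-SVP in the gas phase. Beside it stands a barrier of 6.4 kcal/mol in electronic energy above the complex of the two partners at ωB97M-V/def2-TZVP//B3LYP-D3(BJ)/def2-SVP in the gas phase.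

Is this transition state early or late? Early or late is judged here by the bond orders: on average the two forming bonds have come 18% of their way at the transition state (early under 40%, late over 60%), which makes it early; the place on the way, in per cent of the stretch, is a second measure.

Stay with C3-C9 and C1-C6 again: the point at 49% of the stretch of the path in which the bonds change has an electronic energy at B3LYP-D3(BJ)/def2-SVP in the gas phase of 3.5 kcal/mol below the complex of the two partners, with 2.28 Å for C3-C9 (bond order 0.44), 2.13 Å for C1-C6 (0.55).

The point at 49% of that stretch is not the path's end: its energy stands 88.8 kcal/mol above the minimum at the product end of the path. Over the step the calculation finds a reaction energy of -92.3 kcal/mol in electronic energy between the minima at the two ends of the path at B3LYP-D3(BJ)/def2-SVP in the gas phase.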